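Let us start with the bonds on the board. The reactant is `N[c:5]1[nH][cH:8][cH:9][cH:2]1`, a ring of five atoms as drawn, with an amino group on C5 and the ring nitrogen between C5 and C8. The product is `N[C:5]12N[CH:8]1[CH:9]=[CH:2]2`. One new bond is needed: C5-C8 forms. It joins the two carbons that flank the ring nitrogen, so the product holds a ring of three atoms and a ring of four atoms joined along that new bond. Around the carbon chain the drawing changes as well. C5-C2 drops to a single bond. C2-C9 rises to a double bond. C8-C9 drops to a single bond. Nothing breaks; the atoms stay linked as they were, with one link added. At the transition state the reacting atoms C5 and C8 form a ring of three atoms with the bridging nitrogen.

Which other reactions change the same bonds, and what do we know about them?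

The members of the class share this much: C5-C8 forms, and C5-C2 and C2-C9 and C8-C9 change their bond order, from one reactant molecule, in the RGD1 data set, computed anew at B3LYP-D3(BJ)/def2-SVP. Nothing else is shared by rule. The numbers of the class are counted over the 37 reactions of this class from the RGD1 data set that we have computed anew, each with a path of our own that joins its two ends.

We leave the energies aside for a moment and ask about geometry. How close do the two carbons come at the saddle points of the class? For the middle of the distribution we have a median C5-C8 length of 1.88 Å at the transition states of the class. The spread around it runs from a 10th-percentile C5-C8 length of 1.85 Å to a 90th-percentile C5-C8 length of 1.94 Å. What does that say for our own molecule, when it is kept out of the count? As for the distance, the class card's estimate of 1.89 Å for C5-C8 at the transition state, made without this reaction, came out 0.04 Å too long. The optimised saddle point of our reaction has C5-C8 at 1.85 Å at the transition state. Where along the path does it lie? Here this is a central transition state.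

Now we turn to the energies, and we write the convention on the board once: barriers are counted from the minimum at the reactant end of the path; unless something else is named they are given in electronic energy, in the gas phase, at ωB97M-V/def2-TZVP//B3LYP-D3(BJ)/def2-SVP.

How high do the saddle points of the class stand? The anchor is a median barrier of the class of 84.2 kcal/mol in electronic energy above the minimum at the reactant end of the path. Toward the upper end of the distribution we find a 90th-percentile barrier of the class of 96.4 kcal/mol. How much energy do the products of the class hold above their reactants? The count gives a median reaction energy of the class of 66.3 kcal/mol in electronic energy.

How well does such a card do when it is tested on its own reactions? That test yields a mean absolute error of 6.6 kcal/mol for the card's own estimate of the barrier in electronic energy (the median of the other members), each member left out in turn. And for the molecule on our board? For the barrier, the class card's estimate of 83.5 kcal/mol for the barrier in electronic energy above the minimum at the reactant end of the path at ωB97M-V/def2-TZVP//B3LYP-D3(BJ)/def2-SVP in the gas phase, made without this reaction, came out 12.5 kcal/mol too low.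

What remains is to write down our reaction's own energies. Between the two ends of its path, the calculation finds a reaction energy of 76.2 kcal/mol in electronic energy between the minima at the two ends of the path at ωB97M-V/def2-TZVP//B3LYP-D3(BJ)/def2-SVP in the gas phase. For the climb to the saddle point of this ring closure we obtain a barrier of 96.0 kcal/mol in electronic energy above the minimum at the reactant end of the path at ωB97M-V/def2-TZVP//B3LYP-D3(BJ)/def2-SVP in the gas phase.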